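The forecaster saw the structures, the bonds that change, the level and the medium, and it saw no number of the calculation. What it had before it was the step as drawn: `COC(=O)[C@:5]12[C@](C)([N+](=O)[O-])C[C@H:3]([CH:2]=[N:4]1)[N:9]=[N:8]2>>COC(=O)[C:5]1=[N:4][CH:2]=[CH:3]C[C@@]1(C)[N+](=O)[O-].[N:9]#[N:8]`.

As drawn, from left to right, this step is a retro-Diels-Alder loss of dinitrogen from the bicyclic adduct of an azine and an alkene.

Which atoms are involved? C5 is a quaternary carbon: it bears the ester group and is bonded to N4, to N8 and to the carbon that carries the methyl and nitro groups. C3 is a methine carbon bonded to C2, to N9 and to the ring methylene. C2 and N4 share the double bond of the imine, and N8 and N9 share the azo double bond. C5-N8 and N9-C3 break. The nitrogen pair leaves as dinitrogen, and N8-N9 rises to a triple bond. The ring of the product has six atoms, one of them nitrogen. In that ring C5-N4 rises to a double bond, C3-C2 rises to a double bond and C2-N4 drops to a single bond.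

What should the two breaking bonds look like at the transition state? The forecaster reasoned that the two sites differ. It expected the ester group on C5 to take up developing electron density at that centre. It thought that the quaternary carbon would loosen C5-N8 as well. That bond should therefore be the longer of the two at the transition state, with N9-C3 the shorter.

Where on the path should the saddle point sit? The forecaster reasoned that the gain of conjugation would arrive only once the bonds were well stretched. It concluded that the transition state would be central, even though the product should lie much lower in energy.

How high should the climb be? The forecaster argued that the two bonds would have to stretch together in a cyclic array of electrons. It judged that this would make the extrusion slow, and it expected a barrier to match.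

Now the computed geometry. The optimised structures place C5-N8 at 1.53 Å at the reactant end of the path and C5-N8 at 1.86 Å at the transition state. The forecast of 2.15 Å for C5-N8 came out 0.29 Å too long.

At the other breaking bond the geometry holds N9-C3 at 1.51 Å at the reactant end of the path and N9-C3 at 1.76 Å at the transition state. The forecast of 1.95 Å for N9-C3 came out 0.19 Å too long.

What kind of path joins the two ends? The path runs in one stage.

How far have the bonds come at the saddle point? The bond orders are of Wiberg's kind, in the IAO basis and the charges are IAO charges, at B3LYP-D3(BJ)/def2-SVP. The calculation has a C5-N8 bond order of 0.55 at the transition state and an N9-C3 bond order of 0.62. Within the ring stand a C5-N4 bond order of 1.26, a C3-C2 bond order of 1.19 and a C2-N4 bond order of 1.63. The leaving nitrogen pair has an N8-N9 bond order of 2.32. C5-N8 has made 39% of its change in bond order, and N9-C3 has made 33% of its change in bond order. The two breaking bonds have made 36% of their change in bond order on average. The blind forecast that the transition state would be central does not hold: the saddle point is early.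

That leaves the energies. Unless something else is named, an energy here is a free energy (harmonic, 1 atm) at ωB97M-V/def2-TZVP on geometries from B3LYP-D3(BJ)/def2-SVP in the gas phase, and a barrier is counted from the minimum at the reactant end of the path. The step as a whole comes to a -47.6 kcal/mol reaction energy in free energy (harmonic, 1 atm) between the minima at the two ends of the path at ωB97M-V/def2-TZVP//B3LYP-D3(BJ)/def2-SVP in the gas phase. The climb to the saddle point is next. With the saddle point and the minima on both sides kept as optimised at B3LYP-D3(BJ)/def2-SVP, the barrier in free energy (harmonic, 1 atm) above the minimum at the reactant end of the path in the gas phase comes to 3.3 kcal/mol at B3LYP-D3(BJ)/def2-SVP, 1.7 kcal/mol at B3LYP-D3(BJ)/def2-TZVP, 6.7 kcal/mol at PBE0-D3(BJ)/def2-SVP, 6.6 kcal/mol at ωB97X-D/def2-TZVP and 6.8 kcal/mol at ωB97M-V/def2-TZVP. The blind forecast of 28.0 kcal/mol for the barrier in free energy (harmonic, 1 atm) above the minimum at the reactant end of the path at ωB97M-V/def2-TZVP//B3LYP-D3(BJ)/def2-SVP in the gas phase came out 21.2 kcal/mol too high.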